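Every bond in both molecules survives the step, and the atoms stay joined in the same order from start to end. The first molecule is `C[C:6](C)(C)[C:3]([NH:4][c:1]1oc(nn1)-c1csc(n1)Nc1cc(Cl)ccc1OC)=[O:2]`, compound P, and the second is `[NH:7]([c:11]1[nH:13]c2ccccc2n1)[C:10](=[O:8])/[CH:9]=C/c1ccc(cc1)C(C)(C)C`, compound Q. Each shows a turn about the carbon-nitrogen bond of an N-aryl amide. At the axis the two drawings share an outline: a carbonyl carbon, C3 or C10, is bonded to a nitrogen, N4 or N7, and that nitrogen holds a hydrogen, H4 or H7, and a ring carbon, C1 or C11. Both geometries and energies stem from OrbMol v2, which is a neural network potential. Beyond that shared outline the drawings part. In compound P, C3 carries C6, the central carbon of a tert-butyl group, and C1 belongs to an oxadiazole ring. That ring leads on to a thiazole, whose amino link ends at a benzene ring bearing a chlorine and a methoxy group. In compound Q, C10 carries the alkene carbon C9, which leads on to a benzene ring bearing a tert-butyl group, and C11 belongs to a benzimidazole whose ring nitrogen holds H13. That hydrogen gives compound Q a partner for its carbonyl oxygen O8, whereas the oxadiazole of compound P has no hydrogen on a ring nitrogen. In each molecule the carbonyl oxygen serves as the reference for following the groups on the nitrogen.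

Compound P comes first. C1 and H4 of compound P trade places: C1 is on the side of O2 at the start, H4 at the end. A turn about C1-N4 of compound P comes with the motion, and a turn about C3-C6 of compound P comes with the motion. C3-N4 of compound P reads 1.47 Å in the transition state, against 1.39 Å at the start and 1.40 Å at the end.

Compound Q comes next. The side of O8 of compound Q is held by C11 at the start and by H7 at the end. The group joined through C9-C10 of compound Q turns as well. C10-N7 of compound Q reads 1.45 Å at the saddle point, against 1.37 Å at the start and 1.39 Å at the end. At the start the contact H13···O8 of compound Q is 2.1 Å, at the saddle point 3.1 Å, at the end 4.1 Å. The potential approximates ωB97M-V in def2-TZVPD.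

The energies at these points can now be set side by side. Counting starts at the first minimum, with gas-phase electronic energy. The two molecules face a climb of 9.9 kcal/mol to the saddle point for compound P and a climb of 16.5 kcal/mol to the saddle point for compound Q. One starting conformer of each molecule was followed. The step of compound P ends 2.3 kcal/mol above its start, and counted from the start, the final form of compound Q is 7.5 kcal/mol higher. Compound P passes over a barrier 6.6 kcal/mol lower than that of compound Q. Cautions attach to this comparison, and the first concerns the path. One transition state was found in each molecule, and more may exist. The second concerns the groups described at the outset. These molecules differ in more than the groups next to the axis.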